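How high is the barrier for each way this fluorinated four-membered ring can open, and where does the fluorine end up?

Let us start with the drawing. The ring in `O=[C:7]1[CH:3]=[C:4](C2CC2)[C@H:6]1F` holds four carbon atoms. C7 carries the carbonyl oxygen. On one side of it stands C3, which bears one hydrogen and is joined to C4 by the ring's double bond. C4 carries the cyclopropyl group. C6 bears one hydrogen and the fluorine, and it is bonded to both C4 and C7. The Z-alkene path is drawn from `O=[C:7]1[CH:3]=[C:4](C2CC2)[C@@H:6]1F`, the same ring with the opposite handedness at C6. The two drawings are mirror images, and either enantiomer can take either path.

Now the bonds, which are the same on both paths. C7-C6 breaks. C7-C3 rises to a double bond, giving the ketene unit. C4-C6 rises to a double bond as well, and C3-C4 drops to a single bond. The fork lies in the new alkene. The E-alkene path ends in `O=[C:7]=[CH:3]/[C:4](=[CH:6]/F)C1CC1`, with the fluorine trans to C3 across the C4-C6 double bond. The Z-alkene path ends in `O=[C:7]=[CH:3]/[C:4](=[CH:6]\F)C1CC1`, with the fluorine cis to C3.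

From the structures one would expect one ring opening on both paths, told apart only by the way the fluorine on C6 turns. The forecaster reasoned that the E-alkene geometry would come from the fluorine swinging outward. It reasoned that the Z-alkene geometry would need an inward turn through the interior of the opening ring. The forecaster thought that the fluorine lone pairs would be the deciding factor. A lone pair turned inward should overlap with the filled orbitals of the opening system and repel them. An outward lone pair should escape that repulsion and could mix with the emptying antibonding orbital of the breaking bond. The cyclopropyl group on C4 was thought to act equally on both paths. The forecaster expected that the E-alkene path would have the lower barrier, and it guessed a figure for the gap.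

Energies are given in electronic energy at ωB97M-V/def2-TZVP//B3LYP-D3(BJ)/def2-SVP in the gas phase, unless something else is named, and a barrier is counted from the reactant at its lowest located minimum. The blind forecast that the E-alkene path would have the lower barrier holds: the barrier in electronic energy above the reactant at its lowest located minimum at ωB97M-V/def2-TZVP//B3LYP-D3(BJ)/def2-SVP in the gas phase on the Z-alkene path, 37.3 kcal/mol, is higher than that on the E-alkene path, 25.1 kcal/mol. On the size of the separation, the blind forecast of 8.0 kcal/mol for the gap by which the E-alkene path would lie below the other, both barriers taken in electronic energy above the reactant at its lowest located minimum at ωB97M-V/def2-TZVP//B3LYP-D3(BJ)/def2-SVP in the gas phase, came out 4.2 kcal/mol too small.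

Laid side by side, the barrier in electronic energy above the reactant at its lowest located minimum at ωB97M-V/def2-TZVP//B3LYP-D3(BJ)/def2-SVP in the gas phase of the Z-alkene path lies 12.2 kcal/mol above that of the E-alkene path. The E-alkene path is favoured over the Z-alkene path, of the paths computed.

Let us now follow the breaking bond to each saddle point. For that purpose, the bond orders are of Wiberg's kind, in the IAO basis, at B3LYP-D3(BJ)/def2-SVP. At the two saddle points, the share of its change in bond order that C7-C6 has made at the E-alkene transition state, 56%, and that at the Z-alkene transition state, 58%, are about the same. As to the place of the saddle point along the path, the transition state is central in both paths.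

Turning from the saddle points to the ketene products, the reaction energy in electronic energy between the separate, relaxed molecules of the two sides at ωB97M-V/def2-TZVP//B3LYP-D3(BJ)/def2-SVP in the gas phase on the E-alkene path, 1.4 kcal/mol, is higher than that on the Z-alkene path, -0.9 kcal/mol.

Here is a last pair of barriers for you to set beside the first: the barrier in electronic energy above the reactant at its lowest located minimum at B3LYP-D3(BJ)/def2-SVP in the gas phase on the E-alkene path, 21.3 kcal/mol, is lower than that on the Z-alkene path, 33.7 kcal/mol.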